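`COC(=O)[c:10]1[n:5][n:2][cH:3][n:11][n:6]1.CC(C)(C)[C:7]#[CH:4]`

Bonds C10-C4 and C3-C7 have to be made in `COC(=O)[c:10]1[n:5][n:2][cH:3][n:11][n:6]1.CC(C)(C)[C:7]#[CH:4]>>COC(=O)[C@:10]12[N:5]=[N:2][C@H:3]([N:11]=[N:6]1)[C:7](C(C)(C)C)=[CH:4]2`: which other bonds change, and what does each molecule become? The step drawn here, read from left to right, is a Diels-Alder reaction of an azine with an alkyne.

C10-C4 forms between the ring carbon that carries the ester group and the alkyne carbon that carries hydrogen. C3-C7 forms between the ring carbon that carries hydrogen and the alkyne carbon that carries the tert-butyl group. No pair of atoms loses its link; the other changes are from one drawn bond type to another.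

The left side holds two molecules. The azine is a six-membered ring running C10, N5, N2, C3, N11, N6 and back to C10, with its four nitrogens in two adjacent pairs. Its C10 bears a methyl ester, and its C3 bears hydrogen. The alkyne has a triple bond between C4 and C7, with hydrogen on C4 and the tert-butyl group on C7.

The right side is one molecule. C10 and C3 are its bridgeheads, joined by three bridges of two atoms each: N5-N2, N6-N11 and C4-C7. C10-N5, C10-N6, N2-C3 and N11-C3 each drops to a single bond. N5-N2 and N6-N11 each rises to a double bond. C4-C7 is a double bond in the product. C10 now carries the ester group, N5, N6 and C4, while C3 carries hydrogen, N2, N11 and C7.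

Both levels are run on one set of geometries, from B3LYP-D3(BJ)/def2-SVP; the comparison is of electronic energies in the gas phase; by reaction energy is meant the difference between the separate, relaxed molecules of the two sides. The reaction energy of this step is -42.0 kcal/mol at M06-2X/def2-TZVP, -45.3 kcal/mol at ωB97M-V/def2-TZVP; the shift is -3.3 kcal/mol. In this class, with 182 steps counted, the median shift is -3.1 kcal/mol and eight of ten fall between -4.0 kcal/mol and -2.2 kcal/mol; among those counted, this step lies inside that span. Given a further step of the class, its reaction energy at M06-2X/def2-TZVP less 3.1 kcal/mol stands for the one at ωB97M-V/def2-TZVP, allowing 0.9 kcal/mol, that span's farthest reach from its median; the margin tells how well the one level can stand in for the other in this class, not how accurate either is. On this step: -42.0 kcal/mol less 3.1 kcal/mol gives -45.1 kcal/mol; the value computed at ωB97M-V/def2-TZVP is -45.3 kcal/mol, a gap of 0.2 kcal/mol, inside the margin; the rule aside, 3.3 kcal/mol separates the value at M06-2X/def2-TZVP from the value at ωB97M-V/def2-TZVP.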